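`C1CO[B:4]([CH2:7][CH:2]=[CH2:1])O1.FC(F)C[CH:3]=[O:9]`

The bonds that have to be made are C1-C3 and B4-O9, the bond that has to be broken is C7-B4, and all three stand in the drawn reaction `C1CO[B:4]([CH2:7][CH:2]=[CH2:1])O1.FC(F)C[CH:3]=[O:9]>>FC(F)C[C@H:3]([CH2:1][CH:2]=[CH2:7])[O:9][B:4]1OCCO1`. The step drawn here, read from left to right, is an allylboration of an aldehyde.

The boron partner is `C1CO[B:4]([CH2:7][CH:2]=[CH2:1])O1`. Its boron atom B4 lies in a ring of five atoms, made up of B4, two oxygen atoms and two methylene carbons, and its third substituent is a chain of three carbons attached through the methylene carbon C7. Along that chain C7 is singly bonded to C2, and C2 is doubly bonded to the terminal methylene carbon C1. The second partner is the aldehyde `FC(F)C[CH:3]=[O:9]`. Its carbonyl carbon C3 carries one hydrogen and a methylene group, which in turn carries a difluoromethyl group, and O9 is the carbonyl oxygen. The terminal carbon C1, three atoms along the chain from boron, is the atom that meets the carbonyl carbon: C1-C3 forms. The carbonyl oxygen meets boron: B4-O9 forms. C7-B4 breaks, and C2-C7 rises to a double bond. C1-C2 drops to a single bond, and O9-C3 also drops to a single bond. At the saddle point the reacting atoms C1, C2, C7, B4, O9 and C3 form a ring of six atoms, a chair. In the product `FC(F)C[C@H:3]([CH2:1][CH:2]=[CH2:7])[O:9][B:4]1OCCO1`, C3 is a stereocentre bearing hydrogen, O9, C1 and the methylene group of the aldehyde side, B4 bears three oxygen atoms, and C7 is a terminal methylene carbon.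

Electronic energies in the gas phase, barriers from the complex of the two partners; both levels on geometries from B3LYP-D3(BJ)/def2-SVP. From the separated molecules this step's barrier at B3LYP-D3(BJ)/def2-SVP reads -2.1 kcal/mol: the minus sign means that the saddle point lies below them; they first bind to a complex 11.1 kcal/mol below them, and from that complex the barriers here are counted. One caution: in a basis of this size each partner borrows the other's basis functions once the two are close, which lowers the complex and the transition state by a few kcal/mol against the separated molecules (basis-set superposition). Between B3LYP-D3(BJ)/def2-SVP and ωB97M-V/def2-TZVP this step's barrier moves by +3.0 kcal/mol: from 9.0 kcal/mol to 12.0 kcal/mol. For that change the class's median is +3.5 kcal/mol over 112 steps computed alike; eight of ten lie between +2.6 kcal/mol and +4.8 kcal/mol; this step lies inside that span. What to allow for on a next step of this class computed alike: 1.3 kcal/mol around the barrier at B3LYP-D3(BJ)/def2-SVP with the class's median added, as in eight of ten or more of these steps. For this step the sum is 12.5 kcal/mol and the barrier at ωB97M-V/def2-TZVP 12.0 kcal/mol: 0.5 kcal/mol apart, within the allowance; taken as it is, the barrier at B3LYP-D3(BJ)/def2-SVP misses that at ωB97M-V/def2-TZVP by 3.0 kcal/mol; this step is itself among the 112 steps counted.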